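Question: when `[CH:7]#[C:6]C(C)(C)c1ncco1` meets `C[S:2][OH:3]`, which carbon of the triple bond takes the sulfur, and how high is the barrier on each way?

Both paths start from the same two molecules and make and break the same kinds of bond. The alkyne ends in a terminal triple bond, C6-C7, attached to a quaternary carbon that holds two methyl groups and a five-membered ring with oxygen and nitrogen in it. C6 is the alkyne carbon tied to that quaternary centre, and C7 carries one hydrogen of its own. In the partner, a methyl group sits on sulfur S2, and S2 is bonded to O3, which bears H3. On either path O3-H3 breaks, S2 goes to one carbon of the triple bond and H3 to the other, S2-O3 rises from a single to a double bond, and C6-C7 ends as a double bond, all in the same step. S2 keeps its methyl group and O3 stays on S2. Every atom of both molecules ends up in one product molecule.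

The fork lies in which carbon receives which atom. One path is drawn as `CC(C)(c1ncco1)[C:6]#[CH:7].C[S:2][OH:3]>>CC(C)(c1ncco1)[C:6](=[CH2:7])[S@:2](C)=[O:3]`: C6-S2 and C7-H3 form, and the product `[CH2:7]=[C:6]([S@:2](C)=[O:3])C(C)(C)c1ncco1` carries sulfur on C6, with a methylene end at C7. The other path is drawn as `CC(C)(c1ncco1)[C:6]#[CH:7].C[S:2][OH:3]>>CC(C)(c1ncco1)/[CH:6]=[CH:7]/[S@@:2](C)=[O:3]`: C7-S2 and C6-H3 form, and the product `C[S@@:2](=[O:3])/[CH:7]=[CH:6]/C(C)(C)c1ncco1` carries sulfur on C7, with C6 and C7 each holding one hydrogen.

Three questions stay open. How far have the new bonds come at each transition state? How high is each barrier? And where do the two transition states differ?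

Bond orders are Wiberg bond orders in the IAO basis, at B3LYP-D3(BJ)/def2-SVP.

Take the path that brings S2 to C6. The optimised structure shows lengths of 1.47 Å for C7-H3 and 2.37 Å for C6-S2 and 1.14 Å for O3-H3 at the transition state of the sulfur at more substituted carbon path. On the bond orders, C6-S2 has made 47% of its change in bond order, and C7-H3 has made 36% of its change in bond order.

Now the path that brings S2 to C7. Here the calculation finds lengths of 1.49 Å for C6-H3 and 2.34 Å for C7-S2 and 1.14 Å for O3-H3 at the transition state of the sulfur at less substituted carbon path. On the bond orders again, C7-S2 has made 47% of its change in bond order, and C6-H3 has made 34% of its change in bond order.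

How high are the two barriers? For the energies, barriers are counted from the separated molecules; unless something else is named they are given in electronic energy, in the gas phase, at ωB97M-V/def2-TZVP//B3LYP-D3(BJ)/def2-SVP. Set side by side, from the sulfur at less substituted carbon path to the sulfur at more substituted carbon path the barrier in electronic energy above the separated molecules at ωB97M-V/def2-TZVP//B3LYP-D3(BJ)/def2-SVP in the gas phase goes down by 3.2 kcal/mol, from 13.6 kcal/mol to 10.4 kcal/mol. With both barriers in place, the sulfur at more substituted carbon path is favoured over the sulfur at less substituted carbon path, of the paths computed.

What sets the two transition states apart? Start with the bond that both paths break. The two paths are about the same in the O3-H3 distance and the share of its change in bond order that O3-H3 has made, all at the transition state. How does the loss of O3-H3 compare with the gain of the new carbon-hydrogen bond on each path? At the transition state of the sulfur at more substituted carbon path, O3-H3 and C7-H3 are about equally far along. At the transition state of the sulfur at less substituted carbon path, O3-H3 and C6-H3 are about equally far along. And where does the saddle point stand on each path, nearer the start or nearer the product? The transition state is early in both paths.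

Do the two product sides differ as well? The two products hold the same atoms, joined in a different order. The reaction energy in electronic energy between the separate, relaxed molecules of the two sides at ωB97M-V/def2-TZVP//B3LYP-D3(BJ)/def2-SVP in the gas phase on the sulfur at less substituted carbon path, -32.8 kcal/mol, is lower than that on the sulfur at more substituted carbon path, -31.5 kcal/mol.

What do the two barriers come to at the level of the geometries themselves? The barrier in electronic energy above the separated molecules at B3LYP-D3(BJ)/def2-SVP in the gas phase on the sulfur at less substituted carbon path, 8.0 kcal/mol, is higher than that on the sulfur at more substituted carbon path, 4.2 kcal/mol.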